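All the forecaster had was the drawing of the step, the bonds that change, the level and the medium, and no number of the calculation. The step as drawn is `[cH:6]1[cH:4][n:9][n:3][cH:2][n:7]1.C1CC([CH:10]=[CH2:1])C1>>C1CC([C@H:10]2[C@H:2]3[N:3]=[N:9][C@H:4]([CH:6]=[N:7]3)[CH2:1]2)C1`.

The step drawn here, read from left to right, is a Diels-Alder reaction of an azine with an alkene or allene.

Partner A is `[cH:6]1[cH:4][n:9][n:3][cH:2][n:7]1`, which bears C2, N3, C4, C6, N7 and N9, and partner B is `[CH2:1]=[CH:10]C1CCC1`, which bears C1 and C10. Partner A is a six-membered ring with three nitrogen atoms. Reading around it, C2 stands between N3 and N7, and C4 stands between N9 and C6. Partner B is a plain alkene: C10 carries the cyclobutyl group, and C1 is a bare methylene end. The drawing fixes what has to happen. Two new bonds form, C4-C1 and C2-C10, so the alkene bridges the ring and the product is bicyclic. In the product, N9-N3 rises to a double bond, C6-N7 rises to a double bond, and C1-C10 drops to a single bond.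

The forecaster reasoned that the three ring nitrogens would pull density away from the ring carbons, so the electrons should flow from the alkene into the ring. It thought the single alkyl group on the alkene would donate only mildly, and it reasoned that the pairing of orbitals would not be especially favorable. The forecaster expected a further cost from bringing two molecules into one ordered arrangement, and it reasoned from both points to a figure for the free-energy barrier. The two new bonds were expected to differ at the transition state. The forecaster reasoned that the unsubstituted end C1 would reach C4 with the shorter, more advanced bond. It expected the cyclobutyl group on C10 to leave C2-C10 longer, and it guessed a distance for each bond. The forecaster argued that the height of the barrier would pull the transition state toward the middle of the path, and it concluded that the transition state would be central.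

The calculation locates a saddle point with a single imaginary frequency of 468i cm-1, and the path runs in one stage. For the energies, energies are given in free energy (harmonic, 1 atm) at B3LYP-D3(BJ)/def2-TZVP//B3LYP-D3(BJ)/def2-SVP in the gas phase and a barrier is counted from the separated molecules, unless something else is named. The saddle point lies at a barrier of 14.5 kcal/mol above the separated molecules, in electronic energy at B3LYP-D3(BJ)/def2-SVP in the gas phase. Next to that, with the saddle point and the minima on both sides kept as optimised at B3LYP-D3(BJ)/def2-SVP, the barrier in free energy (harmonic, 1 atm) above the separated molecules in the gas phase comes to 29.7 kcal/mol at B3LYP-D3(BJ)/def2-SVP, 30.3 kcal/mol at M06-2X/6-311+G(d,p), 32.8 kcal/mol at M06-2X/def2-TZVP, 32.1 kcal/mol at ωB97X-D/def2-SVP and 33.5 kcal/mol at B3LYP-D3(BJ)/def2-TZVP. The blind forecast of 34.0 kcal/mol for the barrier in free energy (harmonic, 1 atm) above the separated molecules at B3LYP-D3(BJ)/def2-TZVP//B3LYP-D3(BJ)/def2-SVP in the gas phase proved 0.5 kcal/mol too high, which counts as a hit.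

For the step as a whole, the calculation has a reaction energy that comes to 6.8 kcal/mol between the separate, relaxed molecules of the two sides, in free energy (harmonic, 1 atm) at B3LYP-D3(BJ)/def2-TZVP//B3LYP-D3(BJ)/def2-SVP in the gas phase. Solvent enters next. The barrier, counted from the separated molecules, rises by 1.1 kcal/mol on the way from the gas phase into the SMD (solvation model based on density) continuum model of acetonitrile, at B3LYP-D3(BJ)/def2-SVP, in electronic energy. The barrier, counted from the separated molecules, rises by 1.9 kcal/mol on the way from the gas phase into the SMD (solvation model based on density) continuum model of toluene, at B3LYP-D3(BJ)/def2-SVP, in electronic energy.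

Now the cost of reshaping the two partners. The electronic distortion energy of partner B at B3LYP-D3(BJ)/def2-SVP in the gas phase, 11.3 kcal/mol, is smaller than that of partner A, 23.4 kcal/mol. Between the reshaped partners, the calculation has an electronic interaction energy of -20.3 kcal/mol between the two distorted partners at the transition state at B3LYP-D3(BJ)/def2-SVP in the gas phase.

Back to the new bonds themselves, starting from the product structure. The new bond at C4 ends up with a C4-C1 distance of 1.56 Å at the product end of the path, and the optimised saddle point has a C4-C1 distance of 2.10 Å at the transition state. The forecast of 2.15 Å for C4-C1 proved 0.05 Å too long, which counts as a hit. On the other side of the ring, the new bond at C2 ends up with a C2-C10 distance of 1.57 Å at the product end of the path, and the saddle point has a C2-C10 distance of 2.17 Å at the transition state. The forecast of 2.35 Å for C2-C10 proved 0.18 Å too long.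

That leaves the question of how far the reaction has come at the saddle point. For this, the charges are IAO charges and the bond orders are of Wiberg's kind, in the IAO basis, at B3LYP-D3(BJ)/def2-SVP. The saddle point carries a C4-C1 bond order of 0.43 at the transition state and a C2-C10 bond order of 0.37. In terms of progress, C4-C1 stands at 45% of its change in bond order, and C2-C10 stands at 40% of its change in bond order. On average the two forming bonds stand at 42% of their change in bond order. The blind forecast that the transition state would be central holds: the saddle point is central. For steps of this kind the more reliable ωB97M-V/def2-TZVP puts the reaction energy about 10 kcal/mol lower than B3LYP-D3(BJ)/def2-TZVP does, which would make it about -3 kcal/mol in free energy for this step. In free energy the step is therefore downhill, not uphill.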